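Let us put the step on the board: `c1ccc([C:9]2=[CH:7][C:5](=[O:10])[C:1](=[O:4])[O:8]2)c(-c2ccncc2)c1>>c1ccc([C:9]([CH:7]=[C:5]=[O:10])=[O:8])c(-c2ccncc2)c1.[C-:1]#[O+:4]`. The ring on the left is five-membered and holds one oxygen. C1 carries the carbonyl oxygen O4 and sits between O8 and C5. C5 carries O10, so two carbonyl carbons, C1 and C5, are directly bonded. C7 holds one hydrogen and a double bond to C9. C9 carries a benzene ring, and that ring has a pyridyl group on the neighbouring ring carbon.

As drawn, from left to right, this step is a loss of carbon monoxide from a furan-2,3-dione to an alpha-oxoketene.

Reading across the arrow, O8-C1 and C1-C5 break, and C1 leaves with O4. C7-C9 drops to a single bond, while C5-C7 and O8-C9 each rise to a double bond.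

What should this cost? The forecaster pictured both bonds to C1 breaking in one motion. It expected the aryl group on C9 to lower the barrier through conjugation. The forecaster expected a barrier of the height that a step going readily on heating would need. The forecaster reasoned that the products would gain a very strong carbon-oxygen triple bond and a conjugated ketene. It reasoned that they would lose two sigma bonds and some ring conjugation. The forecaster expected the electronic balance to be uphill.

For numbers we turn to the calculation: energies are given in electronic energy at ωB97M-V/def2-TZVP//B3LYP-D3(BJ)/def2-SVP in the gas phase, unless something else is named, and a barrier is counted from the reactant at its lowest located minimum. The calculation finds a barrier in electronic energy above the reactant at its lowest located minimum at ωB97M-V/def2-TZVP//B3LYP-D3(BJ)/def2-SVP in the gas phase that comes to 28.0 kcal/mol.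

The blind forecast of 32.0 kcal/mol for the barrier in electronic energy above the reactant at its lowest located minimum at ωB97M-V/def2-TZVP//B3LYP-D3(BJ)/def2-SVP in the gas phase was 4.0 kcal/mol too high.

Our other starting point is the minimum at the reactant end of the path, with a barrier in electronic energy above the minimum at the reactant end of the path at ωB97M-V/def2-TZVP//B3LYP-D3(BJ)/def2-SVP in the gas phase that comes to 27.2 kcal/mol.

Now we hold the structures still and change the method. Keeping the structures of the saddle point and of the minima on both sides as B3LYP-D3(BJ)/def2-SVP gave them, the barrier in electronic energy above the reactant at its lowest located minimum in the gas phase is 28.7 kcal/mol at B3LYP-D3(BJ)/def2-SVP, 27.6 kcal/mol at B3LYP/6-31G(d), 25.2 kcal/mol at B3LYP-D3(BJ)/def2-TZVP, 31.2 kcal/mol at M06-2X/6-31G(d) and 28.0 kcal/mol at ωB97M-V/def2-TZVP. Set against the geometry's own level, in electronic energy in the gas phase, the change from B3LYP-D3(BJ)/def2-SVP to B3LYP/6-31G(d)//B3LYP-D3(BJ)/def2-SVP lowers the barrier, counted from the reactant at its lowest located minimum, by 1.1 kcal/mol. Next on the board, in electronic energy in the gas phase, the change from B3LYP-D3(BJ)/def2-SVP to B3LYP-D3(BJ)/def2-TZVP//B3LYP-D3(BJ)/def2-SVP lowers the barrier, counted from the reactant at its lowest located minimum, by 3.5 kcal/mol. For the last of these comparisons, in electronic energy in the gas phase, the change from B3LYP-D3(BJ)/def2-SVP to M06-2X/6-31G(d)//B3LYP-D3(BJ)/def2-SVP raises the barrier, counted from the reactant at its lowest located minimum, by 2.6 kcal/mol.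

Last comes a continuum around the molecule, with two models for each of two solvents. We take one solvent at a time. Going from the gas phase to a conductor-like polarizable continuum model of toluene at B3LYP-D3(BJ)/def2-SVP, in electronic energy, raises the barrier, counted from the reactant at its lowest located minimum, by 1.4 kcal/mol, and going from the gas phase to the SMD (solvation model based on density) continuum model of toluene at B3LYP-D3(BJ)/def2-SVP, in electronic energy, raises the barrier, counted from the reactant at its lowest located minimum, by 2.5 kcal/mol. For the second solvent, going from the gas phase to a conductor-like polarizable continuum model of acetonitrile at B3LYP-D3(BJ)/def2-SVP, in electronic energy, raises the barrier, counted from the reactant at its lowest located minimum, by 2.6 kcal/mol, and going from the gas phase to the SMD (solvation model based on density) continuum model of acetonitrile at B3LYP-D3(BJ)/def2-SVP, in electronic energy, raises the barrier, counted from the reactant at its lowest located minimum, by 3.6 kcal/mol.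

That leaves the far side of the arrow, where the step leads. The path ends with a reaction energy in electronic energy between the minima at the two ends of the path at ωB97M-V/def2-TZVP//B3LYP-D3(BJ)/def2-SVP in the gas phase that comes to 11.3 kcal/mol. We also read a reaction energy in electronic energy between the minima at the two ends of the path at B3LYP-D3(BJ)/def2-SVP in the gas phase that comes to 17.7 kcal/mol. We finally have a reaction energy in electronic energy between the separate, relaxed molecules of the two sides at ωB97M-V/def2-TZVP//B3LYP-D3(BJ)/def2-SVP in the gas phase that comes to 13.3 kcal/mol.

The blind forecast of 10.0 kcal/mol for the reaction energy in electronic energy between the separate, relaxed molecules of the two sides at ωB97M-V/def2-TZVP//B3LYP-D3(BJ)/def2-SVP in the gas phase was 3.3 kcal/mol too low.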